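`C[c:5]1[cH:9]o[c:4](N)[c:8]1C`

One bond has to be made: C4-C9 forms, across the ring, between the two carbon atoms that flank the ring oxygen. No bond of the skeleton breaks. Around it the drawn bonds are redistributed: C4-C8 drops to a single bond, C8-C5 rises to a double bond, C5-C9 drops to a single bond. The starting material `C[c:5]1[cH:9]o[c:4](N)[c:8]1C` is a five-membered ring with an amino group on C4 and methyl groups on C8 and C5. The product `C[C:5]1=[C:8](C)[C:4]2(N)O[CH:9]21` holds C4, C9 and the oxygen in a three-membered ring, fused along C4-C9 to a four-membered ring of C4, C8, C5 and C9.

What has to be known before any barrier is quoted? On which structures the energies were evaluated. The saddle point and the minima on both sides of it were optimised at B3LYP-D3(BJ)/def2-SVP in the gas phase; every other level named below is a single point on those structures. The convention comes next: unless something else is named, an energy here is an electronic energy at B3LYP-D3(BJ)/def2-SVP in the gas phase, and a barrier is counted from the minimum at the reactant end of the path.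

Two questions are open. What happens to the height of this step when the energy is evaluated at another level on the same structures? And how high is it at each of them?

Take the shifts one level at a time. The nearest change of name keeps the basis set and leaves out the D3(BJ) term: going from B3LYP-D3(BJ)/def2-SVP to B3LYP/def2-SVP//B3LYP-D3(BJ)/def2-SVP, in electronic energy in the gas phase, moves the barrier, counted from the minimum at the reactant end of the path, by 0.6 kcal/mol, which counts as about the same. The other change replaces both parts of the name: going from B3LYP-D3(BJ)/def2-SVP to ωB97M-V/def2-TZVP//B3LYP-D3(BJ)/def2-SVP, in electronic energy in the gas phase, lowers the barrier, counted from the minimum at the reactant end of the path, by 2.4 kcal/mol.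

Now the heights themselves, in the same order of levels. At the level of the geometry the calculation finds a barrier in electronic energy above the minimum at the reactant end of the path at B3LYP-D3(BJ)/def2-SVP in the gas phase that comes to 87.6 kcal/mol. The single point with the same basis set yields a barrier in electronic energy above the minimum at the reactant end of the path at B3LYP/def2-SVP//B3LYP-D3(BJ)/def2-SVP in the gas phase that comes to 86.9 kcal/mol. The remaining single point comes out as a barrier in electronic energy above the minimum at the reactant end of the path at ωB97M-V/def2-TZVP//B3LYP-D3(BJ)/def2-SVP in the gas phase that comes to 85.2 kcal/mol.

How far apart in energy do the two minima lie? For the geometry's own level the answer is a 66.7 kcal/mol reaction energy in electronic energy between the minima at the two ends of the path at B3LYP-D3(BJ)/def2-SVP in the gas phase. Next stands a 65.8 kcal/mol reaction energy in electronic energy between the minima at the two ends of the path at B3LYP/def2-SVP//B3LYP-D3(BJ)/def2-SVP in the gas phase. The series closes with a 60.9 kcal/mol reaction energy in electronic energy between the minima at the two ends of the path at ωB97M-V/def2-TZVP//B3LYP-D3(BJ)/def2-SVP in the gas phase.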